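`CC(C)/[CH:7]=[S+:2]/[O-:5].C[C:8]#[CH:1]`

Reading the drawing: C7 carries one hydrogen and an isopropyl group, C8 carries a methyl group, and C1 carries one hydrogen. Those are all the groups on the reacting carbons. The whole reaction as drawn is `CC(C)/[CH:7]=[S+:2]/[O-:5].C[C:8]#[CH:1]>>CC(C)[C@H:7]1[S:2][O:5][C:8](C)=[CH:1]1`.

The sulfur partner is `CC(C)/[CH:7]=[S+:2]/[O-:5]`. C7 is double-bonded to S2, and S2 holds O5 by a single bond, with a formal positive charge on S2 and a formal negative charge on O5. Across the double bond, the isopropyl group is drawn trans to O5, which puts the hydrogen of C7 on the oxygen's side. S2 and O5 carry no further groups. The other partner is propyne, `C[C:8]#[CH:1]`, where C8 is the internal alkyne carbon, next to the methyl group, and C1 is the terminal one.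

The two ends of the chain C7, S2, O5 add across the triple bond. C7-C1 forms at the hydrogen-bearing alkyne carbon, and O5-C8 forms at the methyl-bearing one. In the same step, C7-S2 drops to a single bond and C1-C8 goes from a triple to a double bond. The formal charges are gone in the product.

The product is `CC(C)[C@H:7]1[S:2][O:5][C:8](C)=[CH:1]1`, a five-membered ring that runs C7, S2, O5, C8, C1 and back to C7. The isopropyl group stays on C7, which keeps its hydrogen and is now a stereocentre. The methyl group stays on C8, which now carries the ring oxygen and is one end of the ring's double bond. C1 is the other end and keeps its hydrogen. S2 sits between C7 and O5 and has no substituent.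

For this reaction's class there is a card, counted over 44 reactions that we computed ourselves; as drawn, each is a 1,3-dipolar cycloaddition of a sulfine (a thiocarbonyl oxide) to an alkyne, and each has a path that joins its two ends; all of them are computed here along the path that bonds the substituted carbon of the alkyne to the oxygen end of the dipole, and vary in the group trans to the oxygen on the thiocarbonyl S-oxide's hydrogen-bearing carbon and in the group on the triple bond; the card was counted without this reaction, of which the same holds. The level is ωB97M-V/def2-TZVP//B3LYP-D3(BJ)/def2-SVP in the gas phase, the energies are electronic, and a barrier counts from the separated molecules. Eight of ten barriers of the card lie between 15.9 kcal/mol and 20.4 kcal/mol; the median, 17.9 kcal/mol, is the estimate for this reaction. As an estimate for a member left out, the median of the others has a mean absolute error of 1.3 kcal/mol; for 75% of the members it lies within two kcal/mol. This reaction's barrier from the calculation itself is 20.9 kcal/mol. This barrier lies over the upper end of the span in which eight of ten of the card's barriers lie. The estimate came out 3.0 kcal/mol too low, a miss larger than the card's mean error of 1.3 kcal/mol. At the saddle point, for C7-C1 eight of ten of the card's reactions have 2.06 Å to 2.24 Å; their median, the estimate, is 2.10 Å, and the calculation gives 2.13 Å, 0.03 Å from it; for O5-C8 eight of ten of the card's reactions have 2.13 Å to 2.42 Å; their median, the estimate, is 2.36 Å, and the calculation gives 2.31 Å, 0.05 Å from it. Of the two forming bonds, estimate and calculation have the same one as the longer: O5-C8. Judged by how far the bond changes have come, the transition state is early.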